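The forecaster could see the structures of the reactants and products, the bonds that change, the level and the medium; it could see no computed energy and no computed length. The reaction as drawn is `c1c(cccc1)CON(C(c1ccc(cc1)OC)=O)[C@H](C)[C@]([O-:2])(OCC(F)(F)F)[NH2+:5]CCC.[nH:3]1cccc[c:7]1=[O:9]>>CCC[NH:5][C@@]([C@H](N(OCc1ccccc1)C(c1ccc(OC)cc1)=O)C)([OH:2])OCC(F)(F)F.[c:7]1([OH:9])[n:3]cccc1`. The step is a proton relay through 2-pyridone that turns a zwitterionic tetrahedral adduct into the neutral form.

In the substrate, N5 carries H5 and a positive formal charge, while O2 carries a negative formal charge. In the pyridone, N3 carries H3, and C7 bears O9. Two new bonds appear on the right of the arrow, O2-H3 and H5-O9, and two bonds are lost, N5-H5 and N3-H3.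

The forecaster reasoned that the separated charges would have nothing to stabilise them in the gas phase, and that this adduct should be a very high-energy, shallow minimum. The forecaster expected the trifluoroethoxy group to withdraw some charge from O2, but it reasoned that O2 should remain a strong base, and that the ammonium next to the tetrahedral carbon should be a strong acid. Neutralising the charges should be strongly downhill. The forecaster expected little reorganisation, because the sites of the pyridone should match those of the adduct. Loss of zero-point energy in the moving protons should reduce the electronic cost of the barrier. The tightening of the ring should add only a little free energy. The forecaster expected H3 to move first, since O2 should be the most basic site. The highest point should then come as H5 moves across. The forecaster thought that O9 should be a good base at that stage. It pictured H5 slightly closer to N5 than to O9, with N5-H5 stretched and H5-O9 forming.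

Next come the computed energies and structures. The source of geometries and energies is a neural network potential named OrbMol v2. Gas-phase free energy (1 atm, 298 K, Grimme's treatment of low modes) is meant, measured from the starting minimum; at the reactant end the molecules form a single complex. This step carries a -1.7 kcal/mol reaction energy, between the path's two minima, where the products remain together as one complex. At this level, and between these minima, the step is less downhill than the forecaster expected. How high is the climb? The calculation returns a barrier of 1.0 kcal/mol. The blind forecast of 3.5 kcal/mol for the barrier came out 2.5 kcal/mol too high. The barrier starts from a single conformer and arrangement of the partners, and a lower one may exist.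

Now the geometry, picture by picture. The reactant structure has N3-H3 measuring 1.06 Å in the path's first minimum and N5-H5 at 1.04 Å at the path's start. The product structure has an O2-H3 length of 0.99 Å at the path's end and H5-O9 at 1.00 Å at the path's product end. For the hydrogen H3, the saddle point has N3-H3 measuring 1.36 Å at the saddle and O2-H3 at 1.14 Å in the transition structure.

How far have the bonds changed in that one picture? The Wiberg bond orders were computed with GFN2-xTB. Around H3, the optimised structure has a bond order of 0.35 for N3-H3 at the transition state and a bond order of 0.52 for O2-H3. Around H5, it has a bond order of 0.71 for N5-H5 and a bond order of 0.18 for H5-O9. The oxygen of the pyridone shows a bond order of 1.39 for O9-C7.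

The remaining question is where H5 sits. On the nitrogen side, the transition state has N5-H5 measuring 1.09 Å at the transition state. The guess of 1.20 Å for N5-H5 ended up 0.11 Å too long. Of the two breaking bonds, N3-H3 in the transition structure, 1.36 Å, is longer than N5-H5, 1.09 Å. Of the two forming bonds, H5-O9 at the transition state, 1.51 Å, is longer than O2-H3, 1.14 Å. The blind forecast of 1.35 Å for H5-O9 at the saddle ended up 0.16 Å too short. The potential aims to copy ωB97M-V with def2-TZVPD. To agree with DFT on steps of this kind, the energy of the saddle point was lowered by three tenths of a kcal/mol. The drawing leaves out a hydrogen bond from a hydrogen on nitrogen of the substrate to a carbonyl oxygen of the substrate, present at the start and at the transition state.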